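`C[C@H:7]1[O:3][C:1](=O)[CH2:4][CH:9]=[C:2]1C1CC1`

Notes to self, starting from the drawing. C7 carries a methyl group and one hydrogen, and it is bonded to the ring oxygen O3. Its neighbour C2 carries a cyclopropyl group and the ring double bond to C9. C1 is the carbonyl carbon, sitting between O3 and the methylene C4. The whole step as drawn: `C[C@H:7]1[O:3][C:1](=O)[CH2:4][CH:9]=[C:2]1C1CC1>>C/[CH:7]=[C:2](\C1CC1)[CH:9]=[CH2:4].O=[C:1]=[O:3]`.

As drawn, from left to right, this step is a retro-hetero-Diels-Alder loss of carbon dioxide from a 3,6-dihydro-2-pyranone to a diene.

Reading the two sides against each other: C4-C1 breaks and C7-O3 breaks. C4-C9 and C2-C7 each rise to a double bond, O3-C1 rises to a double bond, and C9-C2 drops to a single bond.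

How high should that be, from the structures alone? The forecaster reasoned that two sigma bonds stretch in one transition state with the new pi bonds only partly formed. It expected C7-O3 to lengthen ahead of C4-C1 and leave some positive character on C7. The methyl group should stabilize that charge. The forecaster mistakenly thought the cyclopropyl group on C2 should donate into any cationic character at that end of the array, but C2 is the middle carbon of the C7-C2-C9 allyl unit, where a group is not conjugated with that charge. On the forecaster's reasoning, both groups should bring the barrier down somewhat from that of the bare ring.

For the energy of the whole step, the forecaster reasoned that the ring and two sigma bonds are traded for the pi bonds of carbon dioxide plus a conjugated diene. It judged that trade close to balanced in electronic terms. It thought the conjugation of the diene and the opening of the ring should place the products under the reactant.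

Now the calculation. What follows is electronic energy at ωB97M-V/def2-TZVP on geometries from B3LYP-D3(BJ)/def2-SVP in the gas phase wherever nothing else is named, with each barrier counted from the reactant at its lowest located minimum. For this saddle point the calculation finds a barrier in electronic energy above the reactant at its lowest located minimum at ωB97M-V/def2-TZVP//B3LYP-D3(BJ)/def2-SVP in the gas phase that comes to 42.9 kcal/mol. The blind forecast of 38.0 kcal/mol for the barrier in electronic energy above the reactant at its lowest located minimum at ωB97M-V/def2-TZVP//B3LYP-D3(BJ)/def2-SVP in the gas phase lies 4.9 kcal/mol under the calculated value.

Next I go through the other kinds of energy, one at a time. First comes a barrier in electronic energy with zero-point energy above the reactant at its lowest located minimum at ωB97M-V/def2-TZVP//B3LYP-D3(BJ)/def2-SVP in the gas phase that comes to 40.1 kcal/mol. Then comes a barrier in enthalpy above the reactant at its lowest located minimum at ωB97M-V/def2-TZVP//B3LYP-D3(BJ)/def2-SVP in the gas phase that comes to 40.4 kcal/mol.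

The free energy of activation is the free-energy gap between the saddle point and the starting state, the quantity that enters a rate constant through its exponential.

For this step that gap appears as a barrier in free energy (harmonic, 1 atm) above the reactant at its lowest located minimum at ωB97M-V/def2-TZVP//B3LYP-D3(BJ)/def2-SVP in the gas phase that comes to 39.7 kcal/mol. Changing the standard state gives a barrier in free energy (harmonic, 1 M) above the reactant at its lowest located minimum at ωB97M-V/def2-TZVP//B3LYP-D3(BJ)/def2-SVP in the gas phase that comes to 39.7 kcal/mol. Changing the treatment of the low modes gives a barrier in free energy (low modes after Grimme, 1 atm) above the reactant at its lowest located minimum at ωB97M-V/def2-TZVP//B3LYP-D3(BJ)/def2-SVP in the gas phase that comes to 39.6 kcal/mol. With both changes in place there is a barrier in free energy (low modes after Grimme, 1 M) above the reactant at its lowest located minimum at ωB97M-V/def2-TZVP//B3LYP-D3(BJ)/def2-SVP in the gas phase that comes to 39.6 kcal/mol.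

One other starting point remains to note. Here the path gives a barrier in electronic energy above the minimum at the reactant end of the path at ωB97M-V/def2-TZVP//B3LYP-D3(BJ)/def2-SVP in the gas phase that comes to 42.2 kcal/mol.

Last, where the step leads. The path ends with a 2.6 kcal/mol reaction energy in electronic energy between the minima at the two ends of the path at ωB97M-V/def2-TZVP//B3LYP-D3(BJ)/def2-SVP in the gas phase. A second figure for the same two ends is a 1.1 kcal/mol reaction energy in electronic energy between the minima at the two ends of the path at B3LYP-D3(BJ)/def2-SVP in the gas phase. For carbon dioxide and the diene each on its own, the calculation has a 5.3 kcal/mol reaction energy in electronic energy between the separate, relaxed molecules of the two sides at ωB97M-V/def2-TZVP//B3LYP-D3(BJ)/def2-SVP in the gas phase. As to where the step ends, the blind forecast of -4.0 kcal/mol for the reaction energy in electronic energy between the separate, relaxed molecules of the two sides at ωB97M-V/def2-TZVP//B3LYP-D3(BJ)/def2-SVP in the gas phase lies 9.3 kcal/mol under the calculated value.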